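Which bonds change in the step `[H]/[O+:1]=[C-:9]\[CH:7](C(=O)O)[CH2:5]O>>O=C(O)/[CH:7]=[C:9](\[OH:1])[CH2:5]O`, and how far is its barrier corrected, with what margin for a further step of its class? What changes in this step is this: a carbon-carbon bond forms, a carbon-carbon bond breaks, a carbon-carbon single bond becomes a double bond and a carbon-oxygen double bond becomes a single bond; the class of this step holds steps that start from one molecule, taken from a public data set and computed anew, that share one pattern of such changes with it. For the class it counts which bonds change and which of them share an atom, nothing else in the molecule; no member has more than 10 non-hydrogen atoms.

The reacting carbon C9 is bonded to O1 and to C7 and to nothing else. O1 bears one hydrogen and a formal positive charge, C9 bears a formal negative charge, and the two atoms are drawn with a double bond between them. C7 is the neighbouring carbon and a branch point: besides C9 it carries one hydrogen, a carboxylic acid group and the methylene carbon C5. C5 bears a hydroxyl group. The reactant is one molecule with four carbons and has no ring as drawn.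

In the step C5 changes its carbon partner: C5-C9 forms and C5-C7 breaks. C9-O1 drops to a single bond, and C9-C7 rises to a double bond. At the saddle point C5, C7 and C9 form a three-membered ring, and O1 lies outside it. New in the product is the carbon-carbon double bond: C9 now bears the hydroxyl oxygen O1 and the methylene carbon C5, C7 bears the carboxylic acid group and one hydrogen, and both formal charges are gone.

Measured from the minimum at the reactant end of the path, the two barriers share one level, B3LYP-D3(BJ)/def2-SVP in the gas phase, which also gave geometries and harmonic frequencies; in this class one molecule passes through the saddle point. No vibration is ever at rest; what all of them keep at absolute zero is the zero-point energy, and its change enters the barrier. This step has an electronic barrier of 29.8 kcal/mol; with zero-point energy it stands at 28.8 kcal/mol: a correction of -1.0 kcal/mol. Counted over 46 of the class's steps, the correction has a median of -1.1 kcal/mol; the middle four fifths reach from -1.9 kcal/mol to -0.7 kcal/mol; the step told here lies inside that range. To estimate a further step of this class, take 1.1 kcal/mol off its electronic barrier and expect to be within 0.8 kcal/mol, as for at least four in five counted steps. Checked on this step itself: 28.7 kcal/mol from the rule, 28.8 kcal/mol from the calculation, a distance of 0.1 kcal/mol, inside the margin.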